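Read the structures as drawn: `Clc1ccccc1[N:1]=[N+:5]=[N-:4].O=C(C(F)(F)F)[CH:3]=[CH2:2]>>O=C(C(F)(F)F)[C@@H:3]1[N:4]=[N:5][N:1](c2ccccc2Cl)[CH2:2]1`. N1 of the azide is bonded to a benzene ring, and the ring carbon next to that attachment point carries a chlorine. N4 is the open end of the azide, with no substituent, and N5 stands between N1 and N4. On the alkene, C2 is a plain methylene end. C3 carries a carbonyl group, and the carbonyl carbon in turn carries a trifluoromethyl group.

What must change? In the product C2 is bonded to N1 and C3 to N4, so a ring of five atoms closes. N1-C2 and N4-C3 are the two new bonds. C2-C3 drops to a single bond, and N1-N5 drops to a single bond. As drawn, from left to right, this step is a 1,3-dipolar cycloaddition of an azide to an alkene.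

Where does the evidence come from? The saddle point and the minima on both sides were optimised at B3LYP-D3(BJ)/def2-SVP, and every other level here is a single point on those geometries. At the saddle point the reacting atoms form a ring of five atoms. Its shape is s-cis: the oxygen of the non-reacting carbonyl group on C3 lies on the same side of its bond to C3 as the double bond C2-C3.

The drawing gives no height for the barrier. How high is it, then, and how far does that height differ from level to level? What follows is electronic energy at B3LYP-D3(BJ)/def2-SVP in the gas phase, with each barrier counted from the separated molecules, wherever nothing else is named.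

A sceptic asks for the differences in turn, taking one functional after another and one basis set after another. Going from B3LYP-D3(BJ)/def2-SVP to B3LYP/6-31G(d)//B3LYP-D3(BJ)/def2-SVP, in electronic energy in the gas phase, raises the barrier, counted from the separated molecules, by 6.4 kcal/mol. Next in line, going from B3LYP-D3(BJ)/def2-SVP to B3LYP/def2-SVP//B3LYP-D3(BJ)/def2-SVP, in electronic energy in the gas phase, raises the barrier, counted from the separated molecules, by 7.8 kcal/mol. A change of basis set alone comes next: going from B3LYP-D3(BJ)/def2-SVP to B3LYP-D3(BJ)/6-31G(d)//B3LYP-D3(BJ)/def2-SVP, in electronic energy in the gas phase, lowers the barrier, counted from the separated molecules, by 1.4 kcal/mol. Two other functionals remain, each with its own basis set. Going from B3LYP-D3(BJ)/def2-SVP to M06-2X/6-31G(d)//B3LYP-D3(BJ)/def2-SVP, in electronic energy in the gas phase, raises the barrier, counted from the separated molecules, by 2.6 kcal/mol. Finally, going from B3LYP-D3(BJ)/def2-SVP to ωB97X-D/6-311+G(d,p)//B3LYP-D3(BJ)/def2-SVP, in electronic energy in the gas phase, raises the barrier, counted from the separated molecules, by 4.5 kcal/mol.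

Those are differences, and a difference is no height. What are the barriers themselves? One set of structures, the saddle point and the minima on both sides as optimised at B3LYP-D3(BJ)/def2-SVP, gives a barrier in electronic energy above the separated molecules in the gas phase of 7.2 kcal/mol at B3LYP-D3(BJ)/def2-SVP, 13.6 kcal/mol at B3LYP/6-31G(d), 15.0 kcal/mol at B3LYP/def2-SVP, 5.8 kcal/mol at B3LYP-D3(BJ)/6-31G(d), 9.8 kcal/mol at M06-2X/6-31G(d) and 11.7 kcal/mol at ωB97X-D/6-311+G(d,p).

What, then, separates the two ends of the reaction? The geometry's own level gives a -24.3 kcal/mol reaction energy at B3LYP-D3(BJ)/def2-SVP in the gas phase, in electronic energy, between the separate, relaxed molecules of the two sides. Beside it stands a -19.8 kcal/mol reaction energy at B3LYP/6-31G(d)//B3LYP-D3(BJ)/def2-SVP in the gas phase, in electronic energy, between the separate, relaxed molecules of the two sides. The next value is a -17.8 kcal/mol reaction energy at B3LYP/def2-SVP//B3LYP-D3(BJ)/def2-SVP in the gas phase, in electronic energy, between the separate, relaxed molecules of the two sides. Then comes a -26.3 kcal/mol reaction energy at B3LYP-D3(BJ)/6-31G(d)//B3LYP-D3(BJ)/def2-SVP in the gas phase, in electronic energy, between the separate, relaxed molecules of the two sides. Next stands a -31.6 kcal/mol reaction energy at M06-2X/6-31G(d)//B3LYP-D3(BJ)/def2-SVP in the gas phase, in electronic energy, between the separate, relaxed molecules of the two sides. The series closes with a -28.1 kcal/mol reaction energy at ωB97X-D/6-311+G(d,p)//B3LYP-D3(BJ)/def2-SVP in the gas phase, in electronic energy, between the separate, relaxed molecules of the two sides.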